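Notes to self on this step, starting from the drawings. The amidine `[H]/[N:8]=[C:4](\[CH3:6])N` has C4 at its centre, and C4 bears three things: the imine nitrogen N8 with its one hydrogen, an amino group, and the methyl carbon C6, one of whose hydrogens is H6. The aldehyde `CC(C)[CH:3]=[O:2]` has the carbonyl carbon C3 double-bonded to O2, with an isopropyl group next to C3. The product is `C=C(N)NC(O)C(C)C`, with labels `CC(C)[CH:3]([OH:2])[NH:8][C:4](N)=[CH2:6]`.

Bookkeeping from reactants to product. C3-N8 forms and O2-H6 forms, while C6-H6 breaks. C3-O2 drops to a single bond, C6-C4 rises to a double bond, and C4-N8 drops to a single bond. So N8 ends up as a bridge between C3 and C4, O2 ends up as a hydroxyl group, and C6 ends up as a terminal methylene end. Going round the reacting atoms at the saddle point, C3, O2, H6, C6, C4, N8, the ring has six atoms.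

The saddle point and the minima on both sides were optimised at B3LYP-D3(BJ)/def2-SVP in the gas phase; every other level here is a single point on those structures. Convention for everything below: unless something else is named, an energy here is an electronic energy at B3LYP-D3(BJ)/def2-SVP in the gas phase, and a barrier is counted from the separated molecules.

Questions I want answered. How high is the barrier at the level of the geometries? What does the dispersion term do to it? By how much does the number differ once the other two levels are put on the same structures?

Shifts before absolute values. For the dispersion term, at B3LYP-D3(BJ)/def2-SVP, in electronic energy, the D3(BJ) dispersion term lowers the barrier, counted from the separated molecules, by 6.9 kcal/mol. Next level in the list: in electronic energy in the gas phase, the change from B3LYP-D3(BJ)/def2-SVP to M06-2X/def2-TZVP//B3LYP-D3(BJ)/def2-SVP raises the barrier, counted from the separated molecules, by 5.9 kcal/mol. For the remaining level, in electronic energy in the gas phase, the change from B3LYP-D3(BJ)/def2-SVP to ωB97M-V/def2-TZVP//B3LYP-D3(BJ)/def2-SVP raises the barrier, counted from the separated molecules, by 6.8 kcal/mol.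

Now the barriers themselves, for quoting with the level attached every time: with the saddle point and the minima on both sides kept as optimised at B3LYP-D3(BJ)/def2-SVP, the barrier in electronic energy above the separated molecules in the gas phase comes to 23.8 kcal/mol at B3LYP-D3(BJ)/def2-SVP, 30.7 kcal/mol at B3LYP/def2-SVP, 29.6 kcal/mol at M06-2X/def2-TZVP and 30.6 kcal/mol at ωB97M-V/def2-TZVP.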